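`Br[C:8]#[N+:9][O-:2].O=C(Oc1ccccc1)[CH:3]=[CH2:1]`

We begin with the groups, unhurried, at the board. In the first molecule a bromine atom sits on C8. C8 is drawn with a triple bond to N9, which bears a formal positive charge, and N9 holds O2, which bears a formal negative charge. In the second molecule C3 carries a hydrogen and the phenyl ester group, attached through its carbonyl carbon, and a double bond joins C3 to C1, a methylene end with no other group on it. Here is the whole step as we draw it: `Br[C:8]#[N+:9][O-:2].O=C(Oc1ccccc1)[CH:3]=[CH2:1]>>O=C(Oc1ccccc1)[C@@H:3]1[C:8](Br)=[N:9][O:2][CH2:1]1`.

As drawn, from left to right, this step is a 1,3-dipolar cycloaddition of a nitrile oxide to an alkene.

Reading across the arrow, we count two new bonds: C8-C3 forms and O2-C1 forms. C3-C1 drops to a single bond. We also see C8-N9 drawn triple on the left and double on the right. The product as drawn holds a five-membered ring. In that ring the bromine atom stays on C8 and the ester group stays on C3, and these two carbons are now neighbours. O2 remains bonded to N9, and C1 links O2 to C3.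

Before we walk along the path, we fix our terms. The level is B3LYP-D3(BJ)/def2-SVP in the gas phase, the energies are given in electronic energy and a barrier is counted from the complex of the two partners, unless something else is named. By bond order is meant the Wiberg bond order in the IAO basis.

Let us keep our eyes on the pairs C8 and C3, O2 and C1.

26% into the stretch of the path in which the bonds change, the electronic energy at B3LYP-D3(BJ)/def2-SVP in the gas phase stands at 10.6 kcal/mol above the complex of the two partners; C8-C3 is 2.40 Å long (bond order 0.16), O2-C1 is 2.33 Å long (0.18).

Where on the path does the transition state lie? 36% of the stretch of the path in which the bonds change lies before the transition state.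

How high does it stand? The calculation finds a barrier of 11.3 kcal/mol above the complex of the two partners, in electronic energy at B3LYP-D3(BJ)/def2-SVP in the gas phase. Right beside it stands a barrier of 14.9 kcal/mol above the complex of the two partners, in electronic energy at ωB97M-V/def2-TZVP//B3LYP-D3(BJ)/def2-SVP in the gas phase.

At the transition state the reacting atoms form a ring of five atoms. The arrangement is s-cis: the non-reacting carbonyl group on C3 has its oxygen on the same side of its bond to C3 as the double bond C3-C1.

And how far have the two forming bonds come at that saddle point? At the transition state the two forming bonds stand, on average, at 26% of their change in bond order; under 40% counts as early and over 60% as late, so it is early; the per cent of the stretch measures something else, the place on the way.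

Along the path the bonds change in one stage.

Now we turn to the other side of the transition state and look again at C8-C3 and O2-C1.

74% into the stretch of the path in which the bonds change, the electronic energy at B3LYP-D3(BJ)/def2-SVP in the gas phase stands at 6.7 kcal/mol below the complex of the two partners; C8-C3 is 1.86 Å long (bond order 0.73), O2-C1 is 1.86 Å long (0.68).

The path goes on beyond the point at 74% of that stretch: the energy there is still 32.6 kcal/mol above the minimum at the product end of the path. Next comes a -39.3 kcal/mol reaction energy between the minima at the two ends of the path, in electronic energy at B3LYP-D3(BJ)/def2-SVP in the gas phase. For steps of this kind the more reliable ωB97M-V/def2-TZVP puts the reaction energy about 10 kcal/mol lower than B3LYP-D3(BJ)/def2-SVP does, which would make it about -49 kcal/mol for this step.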